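Let us start with what is on the board. In `C=C[N:4]=[N+:9]=[N-:1]` a vinyl group sits on N4, N9 stands in the middle of the azide chain, and N1 is the bare end of that chain. In `O=[N+]([O-])c1cccc([C:8]#[CH:2])c1` C2 carries a hydrogen, and C8 carries a benzene ring whose nitro group stands meta to the alkyne.

Now we write the whole step: `C=C[N:4]=[N+:9]=[N-:1].O=[N+]([O-])c1cccc([C:8]#[CH:2])c1>>C=C[n:4]1[n:9][n:1][c:8](-c2cccc([N+](=O)[O-])c2)[cH:2]1`.

The step drawn here, read from left to right, is a 1,3-dipolar cycloaddition of an azide to an alkyne.

We count what the drawing demands. The bonds N4-C2 and N1-C8 form. In the product N4, N9, N1, C8 and C2 make up a five-membered ring, with the vinyl group on N4, the nitrophenyl group on C8 and the hydrogen on C2.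

We have one set of geometries for this step. The saddle point and the minima on both sides were optimised at B3LYP-D3(BJ)/def2-SVP, and every other level is a single point on those geometries. What does each of the other levels do to the barrier? And how high is the barrier at each of them?

For our numbers, here the level is B3LYP-D3(BJ)/def2-SVP in the gas phase, energies are told in electronic energy and a barrier is measured from the separated molecules, save where something else is named.

We take the dispersion term on its own to begin with. At B3LYP-D3(BJ)/def2-SVP, in electronic energy, the D3(BJ) dispersion term lowers the barrier, counted from the separated molecules, by 5.2 kcal/mol. Next we turn to the basis set, and with B3LYP-D3(BJ)/def2-SVP as the reference, B3LYP-D3(BJ)/def2-TZVP//B3LYP-D3(BJ)/def2-SVP gives a barrier, counted from the separated molecules, that is 3.6 kcal/mol higher, in electronic energy in the gas phase. For the last level we swap the functional as well, and with B3LYP-D3(BJ)/def2-SVP as the reference, ωB97M-V/def2-TZVP//B3LYP-D3(BJ)/def2-SVP gives a barrier, counted from the separated molecules, that is 6.0 kcal/mol higher, in electronic energy in the gas phase.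

Those are differences between levels. Now we write the barriers themselves on the board, in the same order. In the calculation, with the saddle point and the minima on both sides kept as optimised at B3LYP-D3(BJ)/def2-SVP, the barrier in electronic energy above the separated molecules in the gas phase comes to 14.7 kcal/mol at B3LYP-D3(BJ)/def2-SVP, 19.9 kcal/mol at B3LYP/def2-SVP, 18.3 kcal/mol at B3LYP-D3(BJ)/def2-TZVP and 20.7 kcal/mol at ωB97M-V/def2-TZVP.

The minima on the two sides of the arrow give us one quantity more, and we take it in the same order of levels. What lies between the starting molecules and the product? We open with a -74.2 kcal/mol reaction energy in electronic energy between the separate, relaxed molecules of the two sides at B3LYP-D3(BJ)/def2-SVP in the gas phase. Beside it we write a -68.6 kcal/mol reaction energy in electronic energy between the separate, relaxed molecules of the two sides at B3LYP/def2-SVP//B3LYP-D3(BJ)/def2-SVP in the gas phase. Then come a -66.6 kcal/mol reaction energy in electronic energy between the separate, relaxed molecules of the two sides at B3LYP-D3(BJ)/def2-TZVP//B3LYP-D3(BJ)/def2-SVP in the gas phase and a -74.2 kcal/mol reaction energy in electronic energy between the separate, relaxed molecules of the two sides at ωB97M-V/def2-TZVP//B3LYP-D3(BJ)/def2-SVP in the gas phase.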